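A: How high is the barrier of this step?

B: Start with the drawing: `[Pd+:1](<-[OH:4][B-:5]([c:7]1cccs1)(O)[OH:6])([c:2]1cc(nn1Cc1nc2ccc(F)c([C@@H]3C[C@H]3C#N)n2c(=[O:3])c1)C(F)(F)F)<-[P:8](C)(C(C)(C)C)C(C)(C)C>>[Pd:1]([c:7]1cccs1)([c:2]1cc(C(F)(F)F)nn1Cc1cc(n2c(ccc(c2[C@@H]2C[C@H]2C#N)F)n1)=[O:3])(<-[P:8](C(C)(C)C)(C)C(C)(C)C)<-[OH:4][B:5]([OH:6])O` What happens here is a transmetalation from a bound boronate.

A: What sits on palladium and on boron?

B: Pd1 holds C2 of a pyrazole ring, O4 and P8. P8 belongs to di-tert-butylmethylphosphine. B5 carries C7 of a thiophene ring and hydroxyl oxygens, among them O4 with H4 and another with H6. The drawing leaves it out, but C7 bridges B5 and Pd1 from the start. O3 is the carbonyl oxygen of the fused ring system, which a methylene group links to the pyrazole nitrogen.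

A: Where do the geometries come from?

B: The source of both energies and geometries is a neural network potential, OrbMol v2.

A: The forecaster, who saw only the drawing, took the start for a charge-separated, preorganised complex with little reorganisation ahead. It reasoned that a cationic metal faced a strongly nucleophilic thienyl carbon, and it looked for a small barrier, mainly the cost of sliding C7 from a loose contact toward a true sigma bond while B5 began to flatten. It kept O4 bound with H4 in place and left H6 on its oxygen with at most a weak contact. It pictured a neutral diorganopalladium holding boric acid weakly, and it judged that the loss of charge separation and a strong new metal-carbon bond would pay well. It took back part of that gain for the strongly donating phosphine opposite C7 and for the weak ligand O4, yet still foresaw a clearly exothermic step. With that driving force it placed the saddle early to middling.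

B: The calculation follows the same event: C7 leaves B5 for Pd1. Pd1-C7 goes from 2.35 Å through 2.15 Å at the saddle point to 2.04 Å. On the forming bond at the saddle point the forecaster offered 2.23 Å, which is 0.08 Å too long. C7-B5 is 1.65 Å before the step and 2.01 Å at the saddle. On the breaking bond at the transition state the forecaster said 1.86 Å, which is 0.15 Å too short. B5-O4 passes from 1.56 Å before the step to 1.49 Å in the transition state and to 1.38 Å after the step. At the saddle point C7 stands opposite P8, and O4 opposite C2. Pd1-O4 is 2.11 Å before the step and 2.12 Å at the transition state. Pd1-C2 passes from 1.98 Å through 1.98 Å in the transition state to 1.97 Å. The angle P8-Pd1-C7 runs from 166° at the saddle to 164° after the step. The potential stands in for ωB97M-V with def2-TZVPD.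

A: And the hydrogens around O3?

B: The distance H4···O3 goes from 6.0 Å before the step to 3.9 Å at the saddle and to 1.8 Å after the step. At the transition state H6···O3 comes to 2.0 Å; it is 3.3 Å before the step and 2.5 Å after the step.

A: Now the energies.

B: Gas-phase electronic energy is meant, measured from the starting minimum. The barrier is a climb of 6.8 kcal/mol to the saddle point. The path started from a single initial conformer. For the barrier the guess stood at 5.5 kcal/mol, 1.3 kcal/mol too low. The step ends 12.0 kcal/mol below its start, and that leaves 18.8 kcal/mol for the reverse step. The forecast of -20.0 kcal/mol for end minus start came out 8.0 kcal/mol too low.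

A: And past this step?

B: No further arrangement of the groups round palladium was computed.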